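At the reactant end of the path nothing has happened yet: there are two molecules, and every bond is still as drawn in `N#C[C:1]#[N+:7][O-:6].CC(=O)O[C:4]1=[CH:3]CCC1>>CC(=O)O[C@:4]12CCC[C@H:3]1[O:6][N:7]=[C:1]2C#N`. The step drawn here, read from left to right, is a 1,3-dipolar cycloaddition of a nitrile oxide to an alkene.

I start with what is on the page. The nitrile oxide is `N#C[C:1]#[N+:7][O-:6]`, a short chain of atoms. A cyano group sits on C1, C1 is triple-bonded to N7, and N7 is bonded to O6. As drawn, N7 carries a formal plus charge and O6 a formal minus charge. C1 has nothing on it except the cyano group and N7.

The alkene is `CC(=O)O[C:4]1=[CH:3]CCC1`, a carbon ring of five atoms with its double bond between C4 and C3. C4 carries an acetate ester group, attached through the ester's single-bonded oxygen, and it has no hydrogen. C3 carries one hydrogen. Three methylene groups complete the ring from C3 round to C4, so each alkene carbon also has a ring methylene next to it. The two ends of the double bond therefore differ: one has the acetate group, the other a hydrogen.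

Now the connections. The ends of the nitrile oxide are C1 and O6, and the ends of the alkene are C4 and C3. Two bonds form in the same step: the new carbon-carbon bond C1-C4 and the new carbon-oxygen bond O6-C3. So the cyano-bearing carbon joins the acetate-bearing carbon, and the oxygen joins the carbon with the hydrogen. C4-C3 drops to a single bond. C1-N7, a triple bond in the reactant, is drawn as a double bond in the product. Nothing leaves, and no atom is lost from either partner.

The reacting atoms C1, C4, C3, O6 and N7 form a ring of five atoms at the saddle point.

The product is `CC(=O)O[C@:4]12CCC[C@H:3]1[O:6][N:7]=[C:1]2C#N`, with no formal charges left. C3 and C4 are shared by its two rings. C4 now holds the acetate group, C1, C3 and a ring methylene. C3 holds O6, its hydrogen, C4 and a ring methylene. The cyano group stays on C1.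

A bond's progress is the share made of its change in Wiberg bond order from end to end of the path; the energies, electronic, in the gas phase, at B3LYP-D3(BJ)/def2-SVP, count from the complex of the two partners. The barrier comes to 16.9 kcal/mol, the reaction energy to -37.5 kcal/mol. At the saddle point C1-C4 measures 2.24 Å (bond order 0.27) and O6-C3 measures 2.36 Å (bond order 0.21). The 1,461 steps of its class, computed alike, have a median of 26% for how far the two forming bonds have come at the saddle point, and eight of ten lie between 21% and 31%; here it is 25% on the mean: this step lies inside that span. Halved at the median of their reaction energies, -34.6 kcal/mol, these steps show a median of 24% at the saddle points of the more downhill half and of 29% in the other half: in this class the bonds have come less far at the saddle points of the more downhill steps; this step is of the more downhill half. From class to class: of the 87 classes computed alike, the third whose median reaction energies are the most downhill (-107.9 kcal/mol to -31.5 kcal/mol) has its classes' saddle points at a median of 27%, the middle third 39%, the third at the uphill end (-9.5 kcal/mol to +39.7 kcal/mol) 51%; this step's class, at -34.6 kcal/mol, is of the first third; for related steps textbooks know this direction, the more downhill the earlier the saddle point, as the Hammond postulate. A next step of this step's class has 5 points to allow for around the class's median: eight of ten or more of its steps keep within that; less far the more downhill that next step is. For steps of this kind the more reliable ωB97M-V/def2-TZVP puts the reaction energy about 10 kcal/mol lower than B3LYP-D3(BJ)/def2-SVP does, which would make it about -48 kcal/mol for this step. At ωB97M-V/def2-TZVP the median reaction energy for this step's class would be about -45 kcal/mol in place of -34.6 kcal/mol.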